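How high is the barrier for `O=C(c1ccc([C:5]#[N+:4][S-:8])cc1)C(F)(F)F.CO[CH:3]=[CH2:2]>>CO[C@H:3]1[C:5](c2ccc(C(=O)C(F)(F)F)cc2)=[N:4][S:8][CH2:2]1`, and does that number stay put from one setting to another?

Start with the bonds. Two have to be made, C5-C3 and S8-C2. The remaining changes are changes of bond order: C5-N4 drops to a double bond, and C3-C2 drops to a single bond.

Now read the two partners. The first holds a chain of three atoms, C5, N4 and S8, with a triple bond between C5 and N4 and a single bond between N4 and S8. As drawn, N4 carries a formal positive charge and S8 a formal negative one, and the molecule as a whole is neutral. C5 also holds a benzene ring, and at the para position of that ring stands a trifluoroacetyl group. That group carries no labels, and none of its bonds changes. The second partner is methyl vinyl ether: C3 holds the methoxy group and one hydrogen, and C2 is the methylene end, joined to C3 by a double bond.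

Next, walk around the product. Each end of the chain meets one end of the double bond: C5 meets C3, and S8 meets C2. Follow the ring from C3 through C5, N4, S8 and C2 and you count five atoms. The methoxy-bearing C3 stands next to C5, which keeps its benzene ring, and the methylene C2 stands on sulfur. N4 and S8 bear no formal charge in the product. C3 now has four different neighbours, hydrogen, oxygen, C5 and C2, so it is a stereocentre, drawn with one configuration.

That leaves the question of how high the saddle point on the way to this ring lies.

No structure was relaxed in a solvent: each number there rests on single points at the gas-phase geometries and is set against the gas phase; energies are electronic, at B3LYP-D3(BJ)/def2-SVP, the barrier counted from the complex of the two partners; 0.5 kcal/mol or less counts as about the same.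

For this addition the calculation gives a barrier of 15.9 kcal/mol in the gas phase.

In acetonitrile the conductor-like model raises the barrier by 0.9 kcal/mol and SMD raises it by 1.0 kcal/mol.

In toluene the conductor-like model raises the barrier by 0.4 kcal/mol and SMD raises it by 0.6 kcal/mol: the first counts as about the same as in the gas phase.

In the conductor-like model the barrier comes out about the same in acetonitrile and in toluene: 0.5 kcal/mol apart.

By charge is meant the IAO charge.

The labelled atoms are the carbon C5, the nitrogen N4 and the sulfur S8 of the three-atom chain and the two vinyl carbons C3 and C2; at them C5-C3 and S8-C2 form, C5-N4 drops to a double bond and C3-C2 drops to a single bond.

The labelled atoms bear about as much charge, whatever its sign, at the transition state as at the reactant end of the path.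

Of every 100 steps computed alike whose labelled atoms bear about as much charge, signs aside, at the transition state, acetonitrile in the conductor-like model lowers the barrier in 46, leaves it about the same in 36 and raises it in 18: this step is one of the 18 with the higher barrier; in SMD acetonitrile raises this step's barrier.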